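In the open-chain reactant `N/[N:1]=[C:3](O)\[C:7](N)=[CH:6]\N` the imine nitrogen N1 carries an amino group and is doubly bonded to C3, which bears a hydroxyl group. C3 is joined by a single bond to C7, which bears an amino group, and C7 is doubly bonded to C6, a carbon with one hydrogen and a further amino group. N1 and C6 are thus the two ends of a chain of four atoms. In the product `N[N:1]1[CH:6](N)[C:7](N)=[C:3]1O` these ends are joined, so a four-membered ring closes. C6-N1 forms as the one new bond. C7-C6 drops to a single bond, C3-C7 rises to a double bond, and C3-N1 drops to a single bond. All substituents stay on their atoms, and no bond to hydrogen changes. At the saddle point the reacting atoms N1, C3, C7 and C6 form a ring of four atoms. The saddle point and the minima on both sides were optimised at B3LYP-D3(BJ)/def2-SVP, and every other level enters as a single point on those geometries. How high is the climb to the saddle point, where does the ring end up relative to the open chain, and how much do both numbers move when the level changes? For the energies, barriers are counted from the minimum at the reactant end of the path; unless something else is named they are given in electronic energy, in the gas phase, at B3LYP-D3(BJ)/def2-SVP. The calculation gives a barrier of 51.0 kcal/mol in electronic energy above the minimum at the reactant end of the path at B3LYP-D3(BJ)/def2-SVP in the gas phase. For the ring closure as a whole it gives a reaction energy of 24.7 kcal/mol in electronic energy between the minima at the two ends of the path at B3LYP-D3(BJ)/def2-SVP in the gas phase. The nearest level by name leaves out the dispersion term, and there the calculation gives a barrier of 51.1 kcal/mol in electronic energy above the minimum at the reactant end of the path at B3LYP/def2-SVP//B3LYP-D3(BJ)/def2-SVP in the gas phase. As for that term, at B3LYP-D3(BJ)/def2-SVP, in electronic energy, the D3(BJ) dispersion term moves the barrier, counted from the minimum at the reactant end of the path, by 0.1 kcal/mol, which counts as about the same. The ring closure then comes out with a reaction energy of 24.2 kcal/mol in electronic energy between the minima at the two ends of the path at B3LYP/def2-SVP//B3LYP-D3(BJ)/def2-SVP in the gas phase. Next come the two levels with the triple-zeta basis set. The first of them yields a barrier of 52.2 kcal/mol in electronic energy above the minimum at the reactant end of the path at M06-2X/def2-TZVP//B3LYP-D3(BJ)/def2-SVP in the gas phase. Against the geometry's own level, in electronic energy in the gas phase, the change from B3LYP-D3(BJ)/def2-SVP to M06-2X/def2-TZVP//B3LYP-D3(BJ)/def2-SVP raises the barrier, counted from the minimum at the reactant end of the path, by 1.2 kcal/mol. The calculation there gives a reaction energy of 21.8 kcal/mol in electronic energy between the minima at the two ends of the path at M06-2X/def2-TZVP//B3LYP-D3(BJ)/def2-SVP in the gas phase. The remaining level yields a barrier of 50.5 kcal/mol in electronic energy above the minimum at the reactant end of the path at ωB97M-V/def2-TZVP//B3LYP-D3(BJ)/def2-SVP in the gas phase. For the ring closure it gives a reaction energy of 20.4 kcal/mol in electronic energy between the minima at the two ends of the path at ωB97M-V/def2-TZVP//B3LYP-D3(BJ)/def2-SVP in the gas phase. As for the climb, in electronic energy in the gas phase, the change from B3LYP-D3(BJ)/def2-SVP to ωB97M-V/def2-TZVP//B3LYP-D3(BJ)/def2-SVP moves the barrier, counted from the minimum at the reactant end of the path, by 0.5 kcal/mol, which counts as about the same.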